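`CC(C)CC[C@:8]1([N:9](C)C)[N:2]=[N:7]1`

Two groups sit on C8 in `CC(C)CC[C@:8]1([N:9](C)C)[N:2]=[N:7]1>>CC(C)CC[C:8][N:9](C)C.[N:2]#[N:7]`: the nitrogen N9, which carries two methyl groups, and a branched carbon chain of five atoms. Counted from C8, this chain runs through two methylene groups to a methine carbon that bears two methyl groups. C8 carries no hydrogen.

As drawn, from left to right, this step is a loss of dinitrogen from a diazirine to a carbene.

What does the reactant look like around these atoms? `CC(C)CC[C:8]1([N:9](C)C)[N:2]=[N:7]1` holds a three-membered ring of C8, N2 and N7. C8 is the one carbon atom of that ring. N2 and N7 are joined to each other by a double bond, and each has a single bond to C8. Neither ring nitrogen carries any further group. C8 thus has four bonds: two inside the ring, one to N9 and one to the chain. N9 stands outside the ring, with its two methyl groups and its bond to C8.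

Which bonds change as drawn? C8-N2 breaks, and C8-N7 breaks in the same step. These are the two ring bonds at C8, so the ring opens and the two nitrogen atoms part from the carbon. N2-N7 rises to a triple bond. No new bond between separate atoms is drawn. C8-N9 is drawn as a single bond on both sides of the arrow, and the chain and the methyl groups are drawn alike on both sides. Reactant and products all carry no formal charge as drawn.

What stands on the right of the arrow? One molecule has become two, `CC(C)CC[C:8][N:9](C)C` and `[N:2]#[N:7]`. C8 now bears two bonds, one to N9 and one to the chain. N2 and N7 now form a molecule of their own, each bonded to the other alone.

Counted from the reactant at its lowest located minimum; in this class one molecule passes through the saddle point; all at B3LYP-D3(BJ)/def2-SVP, geometries and harmonic frequencies too, as an ideal gas at 298.15 K and 1 atm. A Gibbs free energy of activation adds to the electronic barrier the changes in zero-point energy, thermal enthalpy and, times minus the temperature, entropy. In electronic energy 17.2 kcal/mol, in free energy 15.3 kcal/mol: this reaction's correction comes to -1.9 kcal/mol. By itself the entropy term is -0.4 kcal/mol: on one molecule's way to the saddle point, translation and nearly all rotation stay as they were. 53 reactions counted for the class: a median correction of -2.1 kcal/mol, four in five between -2.8 kcal/mol and -1.3 kcal/mol; here it lies inside that range. For a further reaction of the class: its electronic barrier less 2.1 kcal/mol, margin 0.8 kcal/mol: enough in at least four of five counted reactions. Here: 17.2 kcal/mol less 2.1 kcal/mol leaves 15.1 kcal/mol, against 15.3 kcal/mol computed: 0.2 kcal/mol apart, inside the margin.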